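The 3-cyanophenyl member: `C[N+:2]([B-:6](F)(F)[CH2:7][C:5](c1cccc(C#N)c1)=[CH2:8])=[CH2:9]>>C[N:2]([B:6](F)F)[CH2:9][CH2:8][C:5](c1cccc(C#N)c1)=[CH2:7]`

The 3-furyl member: `C[N+:2]([B-:6](F)(F)[CH2:7][C:5](c1ccoc1)=[CH2:8])=[CH2:9]>>C[N:2]([B:6](F)F)[CH2:9][CH2:8][C:5](c1ccoc1)=[CH2:7]`

Read from left to right, both reactions drawn here are of one class: each is a transfer of the allyl group from boron to the imine carbon within the adduct of an allylborane with an imine, over a ring of six, giving an aminoborane.

What stays the same in both: the reactant is one molecule, an adduct in which N2 carries a methyl group, a double bond to the methylene carbon C9 and a single bond to B6. N2 bears the formal positive charge and B6 the formal negative one. B6 also holds two fluorines and the methylene carbon C7. C7 is attached to C5, and C5 has a double bond to the terminal methylene carbon C8. In both reactions the new bond C8-C9 forms and C7-B6 breaks. C5-C7 rises to a double bond, C8-C5 drops to a single bond, and N2-C9 drops to a single bond.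

The one thing changed is the group on C5. The 3-cyanophenyl member has a benzene ring there, with a cyano group on the ring; the 3-furyl member has a furan ring, five atoms with one oxygen. In each, a ring carbon is bonded directly to C5. C5 itself, inside the ring of six atoms, keeps its three neighbours, and the group sits next to C7 and C8, the atoms at the bond breaking and the bond forming. The cyano group of the 3-cyanophenyl member stands out on its ring, away from the reacting atoms.

The products are neutral aminoboranes: N2 holds the methyl group, C9 and a B6 with two fluorines, and C9 is joined through C8 to C5, which carries its group and a terminal double bond to C7.

The geometries come from the gas phase for both media; all barriers here are electronic energies from one level, B3LYP-D3(BJ)/def2-SVP; two barriers that lie 1.0 kcal/mol or less apart count as too close to call; the two barriers have the same kind of zero: the reactant at its lowest located minimum.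

The 3-cyanophenyl member's barrier stands at 4.7 kcal/mol and the 3-furyl member's at 3.6 kcal/mol in the gas phase, a gap of 1.1 kcal/mol with the 3-furyl member as the lower.

In a conductor-like polarizable continuum model of toluene, the 3-cyanophenyl member has a barrier of 5.6 kcal/mol and the 3-furyl member one of 4.5 kcal/mol; between the two lies a gap of 1.1 kcal/mol, the 3-furyl member being the lower.

Set against the gas phase, the conductor-like model of toluene moves the 3-cyanophenyl member's barrier by +0.9 kcal/mol and the 3-furyl member's by +0.9 kcal/mol; the gap, the 3-furyl member's barrier less the 3-cyanophenyl member's, stays at -1.1 kcal/mol: unchanged to the tenth.

With 182 pairs of 134 reactions of this class counted, the same change of medium moves a barrier by 1.1 kcal/mol in the median and a pair's gap by 0.3 kcal/mol, sizes without sign; eight of ten gaps move by 0.6 kcal/mol or less; taken over the 117 pairs whose gap is called in the gas phase: the same order in the conductor-like model of toluene in 110, the other order in none, too close to call in 7; this pair is one of those counted.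

With a further pair of the class in view, the gap in the conductor-like model of toluene is estimated as the gap in the gas phase, plus or minus 0.6 kcal/mol in eight cases of ten; a barrier by itself moves by 1.1 kcal/mol in the median, at least twice as far as a gap (0.3 kcal/mol); none of these numbers says how accurate the continuum model is.

The gap of this pair moves by 0.0 kcal/mol, which lies within the 0.6 kcal/mol that covers eight cases of ten; the pair's order holds: the 3-furyl member has the lower barrier in the gas phase and in the conductor-like model of toluene.

How often such an estimate holds was counted on some computed cases of the class; for further cases it may hold less often.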